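Notes to self, groups on the reacting atoms come straight off this drawing: `CC(=O)[C:4]#[N+:8][O-:2].C[C:3](C)=[S:7]>>CC(=O)[C:4]1=[N:8][O:2][C:3](C)(C)[S:7]1`. In the nitrile oxide, C4 carries an acetyl group, whose carbonyl carbon stands directly on it, and C4 has no other substituent. C4 is triple-bonded to N8, which holds the positive formal charge, and N8 is joined to O2, which holds the negative one. The other molecule is a thioketone: C3 bears two methyl groups and is double-bonded to S7, and S7 has no substituent of its own. The two molecules join end to end, C4 with S7 and O2 with C3. Two bonds form and none breaks: S7 attaches to C4 in the new C4-S7 bond, and O2 attaches to C3 in the new O2-C3 bond. S7-C3 drops to a single bond, C4-N8 goes from triple to double, and the formal charges on N8 and O2 are gone. What is new in the product is a five-membered ring of C4, N8, O2, C3 and S7, in which C3 is now a saturated carbon.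

We have computed 34 reactions of this reaction's class ourselves and counted them into a card (the numbers of one class's reactions, counted together); as drawn, each of them is a 1,3-dipolar cycloaddition of a nitrile oxide to a thiocarbonyl group; they all pair a nitrile oxide with thioformaldehyde, a thioaldehyde whose thioformyl group stands on a saturated carbon or an aromatic ring, or a thioketone; their size: 5 to 10 non-hydrogen atoms in all. Energies are electronic energies at ωB97M-V/def2-TZVP//B3LYP-D3(BJ)/def2-SVP in the gas phase; a barrier counts from the separated molecules. Half of the card's barriers lie under 2.5 kcal/mol, half over it; the middle eight tenths reach from 0.9 kcal/mol to 5.2 kcal/mol. Tried on its own members, each left out in turn, the median of the others misses the calculated barrier by 1.2 kcal/mol on the mean; 79% of these estimates lie within two kcal/mol. Left out in its turn, this reaction is given 2.5 kcal/mol. 3.5 kcal/mol is the barrier from this reaction's own calculation. Among the card's barriers this one lies inside the span that holds eight of ten. The estimate is 1.0 kcal/mol too low; this miss is about as large as the card's mean error, 1.2 kcal/mol. At the saddle point, in eight of ten of the card's reactions C4-S7 measures between 2.45 Å and 2.55 Å; the card's estimate is 2.49 Å, the calculated length 2.45 Å; in eight of ten of the card's reactions O2-C3 measures between 2.28 Å and 2.46 Å; the card's estimate is 2.36 Å, the calculated length 2.35 Å.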